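`Br/[CH:4]=[CH:6]/[CH:7]=[CH2:8].COC(=O)[CH:3]=[CH2:9]`

In every member of this series the diene is `[CH2:8]=[CH:7]/[CH:6]=[CH:4]/Br`. Bromine sits on C4, at one terminus of the chain C4, C6, C7, C8, and C8 is an unsubstituted methylene end. The alkene partner reacts through C3 and C9. C9 is a methylene end, and C3 carries one hydrogen and a carbonyl group. For the methoxycarbonyl member the labelled reaction is `Br/[CH:4]=[CH:6]/[CH:7]=[CH2:8].COC(=O)[CH:3]=[CH2:9]>>COC(=O)[C@H:3]1[CH2:8][CH:7]=[CH:6][C@@H:4](Br)[CH2:9]1`. C8-C3 forms and C4-C9 forms, and the reacting atoms form a ring of six atoms at the transition state. As drawn, C7-C6 rises to a double bond. C8-C7 drops to a single bond, C6-C4 drops to a single bond and C3-C9 drops to a single bond. The product of the methoxycarbonyl member, `COC(=O)[C@H:3]1[CH2:8][CH:7]=[CH:6][C@@H:4](Br)[CH2:9]1`, shows the outcome: a six-membered ring with its one double bond between C6 and C7, bromine on C4 and the carbonyl group on C3. Both of these substituted ring atoms are bonded to C9.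

Only the group on C3 varies. The carbonyl carbon is bonded to C3 in all five members, and the difference lies in what else that carbon bears. In the methoxycarbonyl member, `[CH2:9]=[CH:3]C(=O)OC`, it bears a methoxy oxygen. In the dimethylcarbamoyl member, `[CH2:9]=[CH:3]C(=O)N(C)C`, it bears a nitrogen with two methyl groups. In the methylcarbamoyl member, `[CH2:9]=[CH:3]C(=O)NC`, the nitrogen has one methyl group and one hydrogen, and in the carbamoyl member, `[CH2:9]=[CH:3]C(N)=O`, it has two hydrogens. In the formyl member, `[CH2:9]=[CH:3]C=O`, the carbonyl carbon bears hydrogen alone. The drawn structures therefore fall into three groups by the atom on the carbonyl carbon: oxygen in one member, nitrogen in three, hydrogen in one. The diene and C9 are the same throughout.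

What would these differences do to the barrier? The forecaster reasoned that with one diene throughout the order of the barriers should depend on how strongly each carbonyl group pulls electron density from the C3-C9 double bond and lowers its empty orbital. The size of the group was thought to play a second part. The forecaster expected that the formyl member would have the lowest barrier, because nothing would donate back into a carbonyl carbon bearing only hydrogen and the group should also be the smallest. The methoxycarbonyl member should follow, because its alkoxy oxygen would donate some density into the carbonyl and blunt the pull, though less than a nitrogen would. The three nitrogen members should be the weakest activators, because a nitrogen lone pair would conjugate with the carbonyl and push density toward the alkene. Among them each added methyl on nitrogen was thought to make a better donor and a larger group. The forecaster reasoned that the barrier should rise from the carbamoyl member to the methylcarbamoyl member and again to the dimethylcarbamoyl member, which should have the highest barrier of all five.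

Now to the barriers. What follows is electronic energy at ωB97M-V/def2-TZVP on geometries from B3LYP-D3(BJ)/def2-SVP in the gas phase wherever nothing else is named, with each barrier counted from the separated molecules. Each member's transition state is the endo one; the exo paths are not compared here. The blind forecast that the barriers would rise in the order the formyl member, the methoxycarbonyl member, the carbamoyl member, the methylcarbamoyl member and the dimethylcarbamoyl member stays open: the calculation does not settle it: in rising order of the barrier in electronic energy above the separated molecules at ωB97M-V/def2-TZVP//B3LYP-D3(BJ)/def2-SVP in the gas phase: the dimethylcarbamoyl member, 16.9 kcal/mol, and the methoxycarbonyl member, 17.1 kcal/mol, and the formyl member, 17.4 kcal/mol, and the carbamoyl member, 17.6 kcal/mol, and the methylcarbamoyl member, 17.9 kcal/mol, about the same. The spread amounts to a range of 1.1 kcal/mol between the lowest and the highest value of the barrier in electronic energy above the separated molecules at ωB97M-V/def2-TZVP//B3LYP-D3(BJ)/def2-SVP in the gas phase in the series. Small as that spread is, the guess that the dimethylcarbamoyl member would have the highest barrier is not borne out at this level, where its barrier from the separated molecules is the lowest.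

Which other quantity changes from member to member? A first candidate is the energy of the whole reaction, from the separate molecules to the ring. The calculation assigns a reaction energy of -47.4 kcal/mol in electronic energy between the separate, relaxed molecules of the two sides at ωB97M-V/def2-TZVP//B3LYP-D3(BJ)/def2-SVP in the gas phase for the methoxycarbonyl member. Next comes a reaction energy of -49.3 kcal/mol in electronic energy between the separate, relaxed molecules of the two sides at ωB97M-V/def2-TZVP//B3LYP-D3(BJ)/def2-SVP in the gas phase for the dimethylcarbamoyl member. The line of members continues with a reaction energy of -48.2 kcal/mol in electronic energy between the separate, relaxed molecules of the two sides at ωB97M-V/def2-TZVP//B3LYP-D3(BJ)/def2-SVP in the gas phase for the methylcarbamoyl member. After that stands a reaction energy of -47.0 kcal/mol in electronic energy between the separate, relaxed molecules of the two sides at ωB97M-V/def2-TZVP//B3LYP-D3(BJ)/def2-SVP in the gas phase for the carbamoyl member. There remains a reaction energy of -46.8 kcal/mol in electronic energy between the separate, relaxed molecules of the two sides at ωB97M-V/def2-TZVP//B3LYP-D3(BJ)/def2-SVP in the gas phase for the formyl member.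

A second candidate is the geometry of the saddle point, where the two new bonds are still open. Charges are IAO charges and bond orders are Wiberg bond orders in the IAO basis, at B3LYP-D3(BJ)/def2-SVP. The transition state is early in all five members. In rising order of the length of C8-C3 at the transition state: the carbamoyl member, 2.34 Å, and the methylcarbamoyl member, 2.34 Å, and the methoxycarbonyl member, 2.36 Å, and the dimethylcarbamoyl member, 2.37 Å, about the same; the formyl member, 2.44 Å. Within each member the two new bonds can be compared directly: C4-C9 at the transition state of the methoxycarbonyl member, 2.16 Å, is shorter than C8-C3, 2.36 Å, and C8-C3 at the transition state of the dimethylcarbamoyl member, 2.37 Å, is longer than C4-C9, 2.14 Å. The nitrogen members with hydrogen on nitrogen give a pair of their own: C8-C3 at the transition state of the methylcarbamoyl member, 2.34 Å, is longer than C4-C9, 2.17 Å, and C8-C3 at the transition state of the carbamoyl member, 2.34 Å, is longer than C4-C9, 2.17 Å. The remaining pair is this: C4-C9 at the transition state of the formyl member, 2.11 Å, is shorter than C8-C3, 2.44 Å. In terms of progress, C4-C9 is further along than C8-C3 at the transition state of the formyl member.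

A third candidate sits on the atom that carries the group. C3 bears the carbonyl carbon in every member, and its charge at the saddle point can be read across the series. The calculation places C3 with a charge of -0.19 e at the transition state of the methoxycarbonyl member, C3 with a charge of -0.19 e at the transition state of the dimethylcarbamoyl member and C3 with a charge of -0.19 e at the transition state of the methylcarbamoyl member. The remaining two have C3 with a charge of -0.20 e at the transition state of the carbamoyl member and C3 with a charge of -0.19 e at the transition state of the formyl member.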